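`CC(=O)[NH:4][C@@H](/C=C/c1ccccc1)C[C:3](c1ccccc1)=[O:5].[RuH:1]<-1<-2<-3<-4<-56(<-[NH:8](CC[O:6]6)C)<-[cH]6[c]1([cH]2[c]3(C)[cH]5[c]64C)C`

Next to Ru1 we find a ring ligand carrying methyl groups, a hydride H1, and a chelate in which N8 holds H8 and a methyl group, while O6 closes the ring back to the metal. Here is the step on the board: `CC(=O)[NH:4][C@@H](/C=C/c1ccccc1)C[C:3](c1ccccc1)=[O:5].[RuH:1]<-1<-2<-3<-4<-56(<-[NH:8](CC[O:6]6)C)<-[cH]6[c]1([cH]2[c]3(C)[cH]5[c]64C)C>>CC(=O)[NH:4][C@@H](/C=C/c1ccccc1)C[C@@H:3](c1ccccc1)[OH:5].[Ru:1]<-1<-2<-3<-4<-56(<-[c]7(C)[cH]1[c]2([cH]3[c]4([cH]75)C)C)[O:6]CC[N:8]6C`. The ligands on Ru1 at the start include mesitylene and an amino alkoxide. Behind energies and geometries stands a neural network potential named OrbMol v2. The partner is a ketone: C3 bears O5, a phenyl ring and a methylene that leads to the carbon holding the styryl group and the acetamide, whose nitrogen carries H4. The step is a transfer of two hydrogens, one from ruthenium and one from nitrogen, to a carbonyl group. As drawn, C3-H1 and O5-H8 form, and Ru1-H1 and N8-H8 break. On the product side we have an alcohol, and the metal keeps its ring ligand and its chelate through N8 and O6.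

The drawing leaves us with questions. How do the partners lie? Where does the aromatic ring on C3 sit? Does the hydride travel ahead of the proton? Does H4 stay in touch with O6? Can an ion pair lie between the ends?

We take the shape first. At the start and at the end the two molecules form one complex. In the arrangement computed, the aromatic ring on C3 faces the ring ligand of Ru1. No bond lengths are given for the start and the end, as too few were checked. For the hydride, at the saddle point C3-H1 measures 1.24 Å, and at the saddle point Ru1-H1 comes to 1.95 Å. For the proton, O5-H8 is 1.41 Å at the saddle, and N8-H8 measures 1.12 Å in the transition state. The hydride still bridges metal and carbon at the transition state, nearer to carbon, while the proton is on the move. The angle Ru1-H1-C3 is 143° at the transition state, and the angle N8-H8-O5 is 169° in the transition state. O5-C3 comes to 1.32 Å at the saddle point, and Ru1-N8 is 2.12 Å in the transition state. At the saddle point the contact H4···O6 reads 1.9 Å; it is 2.1 Å before the step and 1.8 Å after the step. The path runs through to the alcohol, and it is less sure that no ion pair, with the hydride alone moved, lies on the way behind a saddle point of its own.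

Now we turn to the energies. OrbMol v2 imitates ωB97M-V/def2-TZVPD, and a small network trained at this level on like steps corrected its electronic energies. Zero-point energy is left out of the electronic energies, while a hydrogen moves in this step. The measure is gas-phase electronic energy, from the starting minimum. On that scale we write down a barrier of 15.2 kcal/mol. The barrier counts from a single arrangement and conformer of the partners, and a lower one is not ruled out. End minus start comes to -0.6 kcal/mol, and the two count as level. The remaining steps of the cycle were left out.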